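Bonds first, and the drawing is the evidence for them: `C/[N+:9]([O-:2])=[CH:3]/c1ccccc1Cl.C[C:7]#[C:1]CC#N>>C[N:9]1[O:2][C:1](CC#N)=[C:7](C)[C@@H:3]1c1ccccc1Cl`. C3-C7 forms and O2-C1 forms, two new bonds in all. C3-N9 drops to a single bond. C7-C1, drawn as a triple bond on the left, stands as a double bond on the right. The product holds a five-membered ring of N9, O2, C1, C7 and C3, with the cyanomethyl group on C1, a methyl group on C7 and the chlorophenyl ring on C3.

The step drawn here, read from left to right, is a 1,3-dipolar cycloaddition of a nitrone to an alkyne.

What has to be known before a barrier can be trusted as a number? At the very least, where the structures come from. The saddle point and the minima on both sides were optimised at B3LYP-D3(BJ)/def2-SVP, and every other level here is a single point on those geometries. At the saddle point the reacting atoms form a ring of five atoms. Two questions stay open. How high is the barrier at each level? And how far apart do the levels stand for this one saddle point?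

A convention comes before any energy: energies are given in electronic energy at B3LYP-D3(BJ)/def2-SVP in the gas phase and a barrier is counted from the separated molecules, unless something else is named. The level that found the geometries brings a barrier of 9.3 kcal/mol at B3LYP-D3(BJ)/def2-SVP in the gas phase, in electronic energy, above the separated molecules. Those geometries then go to two further levels, each with its own functional and basis set. The first of them brings a barrier of 20.3 kcal/mol at B3LYP/6-31G(d)//B3LYP-D3(BJ)/def2-SVP in the gas phase, in electronic energy, above the separated molecules. The second brings a barrier of 14.0 kcal/mol at ωB97M-V/def2-TZVP//B3LYP-D3(BJ)/def2-SVP in the gas phase, in electronic energy, above the separated molecules.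

A sceptic also asks about the whole step, from the separate reactants to the relaxed product. What does each level say there? The level of the geometries brings a -45.3 kcal/mol reaction energy at B3LYP-D3(BJ)/def2-SVP in the gas phase, in electronic energy, between the separate, relaxed molecules of the two sides. Next comes a -36.7 kcal/mol reaction energy at B3LYP/6-31G(d)//B3LYP-D3(BJ)/def2-SVP in the gas phase, in electronic energy, between the separate, relaxed molecules of the two sides. Then comes a -49.0 kcal/mol reaction energy at ωB97M-V/def2-TZVP//B3LYP-D3(BJ)/def2-SVP in the gas phase, in electronic energy, between the separate, relaxed molecules of the two sides.

Back to the barrier, and to the remaining question: what separates each single point from the level of the geometries? With B3LYP-D3(BJ)/def2-SVP as the reference, B3LYP/6-31G(d)//B3LYP-D3(BJ)/def2-SVP gives a barrier, counted from the separated molecules, that is 11.0 kcal/mol higher, in electronic energy in the gas phase. For the remaining single point, with B3LYP-D3(BJ)/def2-SVP as the reference, ωB97M-V/def2-TZVP//B3LYP-D3(BJ)/def2-SVP gives a barrier, counted from the separated molecules, that is 4.7 kcal/mol higher, in electronic energy in the gas phase.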